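Look at the reacting carbons first, and at what is attached to them. Here is one member drawn out, the trifluoromethyl one: `FC(F)(F)/[CH:7]=[CH:3]/[CH:8]=[CH2:9].O=C1C=C(Br)C(=O)[CH:5]=[CH:2]1>>O=C1C=C(Br)C(=O)[C@@H:5]2[CH2:9][CH:8]=[CH:3][C@@H:7](C(F)(F)F)[C@H:2]12`. On one side you have the diene `[CH2:9]=[CH:8]/[CH:3]=[CH:7]/C(F)(F)F`, whose four chain carbons run C7, C3, C8, C9. C9 is a bare methylene end. C3 and C8, in the middle, carry one hydrogen each. C7 carries one hydrogen and the group that we are going to vary.

The partner is the bromoquinone `O=C1[CH:2]=[CH:5]C(=O)C(Br)=C1`, the same molecule in all four members. Where are its reacting atoms? They are C2 and C5, the two hydrogen-bearing carbons of the ring double bond with no bromine on it, and each of them is bonded to a carbonyl carbon. And the bromine? It sits on the other ring double bond, on the carbon next to the carbonyl carbon that is bonded to C5. So it stands on no reacting atom, and that double bond stays in the product as drawn.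

What happens to these atoms? Two bonds form: C9-C5 forms, and C7-C2 forms. Around them, C8-C3 rises to a double bond, C9-C8 drops to a single bond, C3-C7 drops to a single bond and C5-C2 drops to a single bond. At the transition state the reacting atoms form a ring of six atoms.

What changes from member to member? Only the group on C7, and you should notice that C7 is itself one of the carbons that takes on a new bond. Besides the trifluoromethyl member there are the bromo member with `[CH2:9]=[CH:8]/[CH:3]=[CH:7]/Br`, the fluoro member with `[CH2:9]=[CH:8]/[CH:3]=[CH:7]/F` and the methoxy member with `[CH2:9]=[CH:8]/[CH:3]=[CH:7]/OC`. All the reacting atoms keep their labels throughout. Now sort the members by the atom bonded to C7. In the bromo and fluoro members it is a halogen. In the methoxy member it is an oxygen that carries a methyl group. In the trifluoromethyl member it is a carbon that carries three fluorines. In every product C7 ends up bonded to C2, to C3 and to its group.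

So what would you guess from these drawings alone? The forecaster reasoned that the quinone would act as a strongly electron-poor partner and that the barrier would depend chiefly on how much electron density the group could push into the diene. The forecaster expected that the methoxy group would give the lowest barrier through the lone pair on its oxygen. The forecaster reasoned that the trifluoromethyl group would withdraw density and offer no lone pair, and that it would give the highest barrier. The forecaster judged that the two halogens would fall between. Bromine should pull more weakly and should have more diffuse lone pairs, and the forecaster thought that its polarizable cloud could make a stabilizing contact with the quinone. The forecaster thought that fluorine would pull more sharply and, mistakenly, that it would donate less effectively: fluorine in fact donates a lone pair into a carbon π system better than bromine does. The expected sequence would run methoxy, bromo, fluoro, trifluoromethyl.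

Now you need energies. Energies are given in electronic energy at ωB97M-V/def2-TZVP//B3LYP-D3(BJ)/def2-SVP in the gas phase, unless something else is named, and a barrier is counted from the separated molecules.

How high are the barriers? The blind forecast that the barriers would rise in the order the methoxy member, the bromo member, the fluoro member and the trifluoromethyl member holds as far as the calculation tells them apart: in rising order of the barrier in electronic energy above the separated molecules at ωB97M-V/def2-TZVP//B3LYP-D3(BJ)/def2-SVP in the gas phase: the methoxy member, 14.5 kcal/mol; the fluoro member, 16.6 kcal/mol, and the bromo member, 17.2 kcal/mol, about the same; the trifluoromethyl member, 19.5 kcal/mol. That spans a range of 5.0 kcal/mol between the lowest and the highest value of the barrier in electronic energy above the separated molecules at ωB97M-V/def2-TZVP//B3LYP-D3(BJ)/def2-SVP in the gas phase in the series.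

Take the reaction energy next. In rising order of the reaction energy in electronic energy between the separate, relaxed molecules of the two sides at ωB97M-V/def2-TZVP//B3LYP-D3(BJ)/def2-SVP in the gas phase: the bromo member, -46.5 kcal/mol, and the trifluoromethyl member, -46.2 kcal/mol, and the fluoro member, -45.6 kcal/mol, about the same; the methoxy member, -40.1 kcal/mol.

Now turn to the transition state and ask how far the bonds have come. To put a figure on that you need a definition: the bond orders are of Wiberg's kind, in the IAO basis, at B3LYP-D3(BJ)/def2-SVP. Where do the four transition states sit on the path? The transition state is early in all four members. And what share of the bond-making has happened there? On average the two forming bonds stand at 37% of their change in bond order at the transition state of the methoxy member, and on average the two forming bonds stand at 36% of their change in bond order at the transition state of the bromo member. On average the two forming bonds stand at 34% of their change in bond order at the transition state of the fluoro member, and on average the two forming bonds stand at 35% of their change in bond order at the transition state of the trifluoromethyl member.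

How evenly do the two forming bonds share that change? The calculation finds a synchronicity of 0.74 at the transition state of the methoxy member and a synchronicity of 0.88 at the transition state of the bromo member. Beside these stand a synchronicity of 0.93 at the transition state of the fluoro member and a synchronicity of 0.96 at the transition state of the trifluoromethyl member. You can also put the question bond by bond. C9-C5 is further along than C7-C2 at the transition state of the methoxy member. At the transition state of the fluoro member, C9-C5 and C7-C2 are about equally far along, and at the transition state of the trifluoromethyl member, C9-C5 and C7-C2 are about equally far along.

Lengths now, beginning with C7-C2, the bond at the carbon that bears the group. The optimised structures have C7-C2 at 2.41 Å at the transition state of the methoxy member and C7-C2 at 2.35 Å at the transition state of the bromo member. The other two members have C7-C2 at 2.32 Å at the transition state of the trifluoromethyl member and C7-C2 at 2.29 Å at the transition state of the fluoro member.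

Then comes the bond at the methylene end, C9-C5. In rising order of the length of C9-C5 at the transition state: the methoxy member, 2.08 Å; the bromo member, 2.15 Å; the trifluoromethyl member, 2.20 Å, and the fluoro member, 2.21 Å, about the same.

Does the barrier go along with this distance?

Among the four members, in every pair that differs in both, the lower barrier in electronic energy above the separated molecules at ωB97M-V/def2-TZVP//B3LYP-D3(BJ)/def2-SVP in the gas phase goes with the shorter C9-C5 distance at the transition state; in one further pair the barrier differs though that distance does not.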